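`C[c:5]1o[c:3](O)[c:2](O)[cH:9]1`

Methyl group on C5, hydroxyl groups on C3 and C2, a hydrogen on C9, all on one furan ring: `C[c:5]1o[c:3](O)[c:2](O)[cH:9]1>>C[C@@:5]12O[C@:3]1(O)[C:2](O)=[CH:9]2`. Sorted by what happens to the bonds, this step stands with steps that start from one molecule, from a public data set, recomputed at one level, in which likewise a carbon-carbon bond forms, an aromatic carbon-carbon bond becomes a double bond, two aromatic carbon-carbon bonds become single bonds and two aromatic carbon-oxygen bonds become single bonds. The class takes in which changing bonds share an atom and leaves out all else in a structure; in size the members go up to 10 non-hydrogen atoms. Now the atoms, for later me. In the furan the ring oxygen links C3 and C5, and the carbon path between those two atoms runs through C2 and C9. Drawn with alternating bonds, the ring has its double bonds at C3-C2 and C5-C9, with C2-C9 single between them. C3 and C5 have no bond to each other in the reactant; both are substituted ring carbons attached to the ring oxygen. In the step, C3-C5 forms. C3-C2 drops to a single bond, C5-C9 drops to a single bond, and C2-C9 rises to a double bond. The product is bicyclic: a three-membered ring of C3, C5 and the oxygen, fused at the new bond to a four-membered carbon ring of C3, C2, C9 and C5. C3 and C5 are now saturated stereocentres, and the new double bond carries the hydroxyl group of C2. The two barriers told here count from the minimum at the reactant end of the path; in this class one molecule passes through the saddle point; all at B3LYP-D3(BJ)/def2-SVP in the gas phase, the geometries and harmonic frequencies too. The energy that vibrations keep at absolute zero, the zero-point energy, differs between starting point and saddle point: that difference is added to the electronic barrier. A correction of -2.8 kcal/mol leads from this step's barrier of 94.1 kcal/mol in electronic energy to 91.3 kcal/mol with zero-point energy. The class is counted over 57 steps: their median correction is -2.8 kcal/mol, and four in five of them fall between -3.2 kcal/mol and -2.1 kcal/mol; the step told here lies inside that range. Taking 2.8 kcal/mol off the electronic barrier of each of these steps gave the one with zero-point energy to within 0.7 kcal/mol in at least four cases in five: the margin to keep. Applied here the rule yields 91.3 kcal/mol, the calculation 91.3 kcal/mol; that leaves 0.0 kcal/mol, which is inside the margin.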